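On the left of `CC(=O)[C@@H]1[C@@H](Cl)[C@H:7]2[C:5](=O)[O:9][C@@H:4]1[CH:1]=[CH:2]2>>O=[C:5]=[O:9].CC(=O)[C@@H]1[C@@H](Cl)[CH:7]=[CH:2][CH:1]=[CH:4]1`, C7 carries the carbonyl carbon C5 and stands next to the carbon with the chlorine, while C4 carries the ring oxygen O9 and stands next to the carbon with the acetyl group.

The step drawn here, read from left to right, is a retro-Diels-Alder loss of carbon dioxide from the bicyclic adduct of a 2-pyrone and an alkene.

What is each molecule? The reactant `CC(=O)[C@@H]1[C@@H](Cl)[C@@H:7]2[CH:2]=[CH:1][C@H:4]1[O:9][C:5]2=O` is a bicycle whose bridgehead carbons C7 and C4 are joined by three bridges of two atoms each: C5 and O9, C2 and C1, and the pair of carbons with the chlorine and the acetyl group. On the product side stand carbon dioxide, `O=C=O`, and `CC(=O)[C@H]1C=CC=C[C@@H]1Cl`, a ring of six carbons with two double bonds.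

What else sits at the reacting atoms? C5 bears a carbonyl oxygen besides O9. C7, C4, C2 and C1 each bear one hydrogen.

Which bonds are gone? C7-C5 breaks, and C4-O9 breaks.

Which bonds are new? Between atoms that stand apart on the left, none forms. C7-C2 rises to a double bond, C1-C4 rises to a double bond, and C2-C1 drops to a single bond. O9-C5 rises to a double bond.

Electronic energies in the gas phase are used throughout; the geometries come from B3LYP-D3(BJ)/def2-SVP and stay the same at both levels; each reaction energy is taken between the separate, relaxed molecules of the two sides.

From B3LYP-D3(BJ)/def2-SVP to B3LYP-D3(BJ)/def2-TZVP this step's reaction energy goes from -5.0 kcal/mol to -12.1 kcal/mol: a shift of -7.1 kcal/mol.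

In this class, with 384 steps counted, shifts run from -7.5 kcal/mol to -6.2 kcal/mol in eight cases of ten, with a median of -6.7 kcal/mol; this step, one of those counted, lies inside that span.

As to a further step of the class, the class's rule gives that step's reaction energy at B3LYP-D3(BJ)/def2-TZVP as the one at B3LYP-D3(BJ)/def2-SVP less 6.7 kcal/mol, usually to within 0.8 kcal/mol, as far as that span reaches from the median; the margin tells how well the one level can stand in for the other in this class, not how accurate either is.

Applied to this step, the rule turns -5.0 kcal/mol into -11.7 kcal/mol (less 6.7 kcal/mol); the value computed at B3LYP-D3(BJ)/def2-TZVP is -12.1 kcal/mol, a gap of 0.4 kcal/mol, inside the margin.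

How often such an estimate holds was counted on some computed cases of the class; for further cases it may hold less often.

With the geometries unchanged, a better level, ωB97M-V/def2-TZVP, gives this step a reaction energy of -3.3 kcal/mol.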